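In the reactant, `C[C@H:5]1[O:8][C:9](=O)[CH2:4][CH:3]=[C:6]1c1cccc([N+](=O)[O-])c1`, C5 carries a methyl group and one hydrogen and is the stereogenic centre of the molecule. Its neighbour C6 carries a nitrophenyl ring, with the nitro group meta to the point of attachment. C3, on the other side of C6, carries one hydrogen and is joined to C6 by the double bond of the ring. C4 is a methylene group between C3 and the carbonyl carbon C9. O8 links C9 to C5, and C9, O8 and the carbonyl oxygen make up the ester group. The ring of this molecule has six members.

The reaction opens that ring at two places: the C4-C9 bond breaks, and the C5-O8 bond breaks, in the same step. No bond forms between atoms that were separate in the reactant. Within the remaining framework, C4-C3 rises to a double bond and C6-C5 rises to a double bond, while C3-C6 drops to a single bond. O8-C9 also rises to a double bond.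

Two molecules result. One is carbon dioxide, `O=[C:9]=[O:8]`, made of C9, O8 and the carbonyl oxygen of the ester group. The other is the diene `[CH2:4]=[CH:3]/[C:6](=[CH:5]/C)c1cccc([N+](=O)[O-])c1`, whose chain of four carbons runs C4, C3, C6, C5. C4 is now the methylene end of the diene, and C3 keeps its one hydrogen. The nitrophenyl ring stays on C6, an inner carbon of the diene, with the nitro group in its original place on that ring. The methyl group and the hydrogen stay on C5, at the other end of the chain. C5 is no longer a stereogenic centre; it is a carbon of a double bond, and the product is drawn with a defined geometry at that bond.

For this reaction's class there is a card, counted over 55 reactions that we computed ourselves; as drawn, each is a retro-hetero-Diels-Alder loss of carbon dioxide from a 3,6-dihydro-2-pyranone to a diene, and each has a path that joins its two ends; all of them are computed here along the path that forms the new stereogenic double bond in the (Z) form, and start from a 3,6-dihydro-2-pyranone with groups at position 6 and on the double bond. Energies are electronic energies at ωB97M-V/def2-TZVP//B3LYP-D3(BJ)/def2-SVP in the gas phase; a barrier counts from the minimum at the reactant end of the path. The card's barriers have a median of 46.4 kcal/mol; eight of ten lie between 42.1 kcal/mol and 50.2 kcal/mol. With each member left out in turn, the median of the others misses its barrier by 2.9 kcal/mol on the mean and comes within two kcal/mol for 31% of them. Made without this reaction, the estimate is 46.5 kcal/mol. Computed for this reaction itself, the barrier is 42.3 kcal/mol. Among the card's barriers this one lies inside the span that holds eight of ten. The estimate came out 4.2 kcal/mol too high, a miss larger than the card's mean error of 2.9 kcal/mol. At the saddle point, C4-C9 measures 1.72 Å to 1.79 Å in eight of ten of the card's reactions, 1.76 Å by the card's estimate and 1.77 Å in the calculation; C5-O8 measures 2.19 Å to 2.29 Å in eight of ten of the card's reactions, 2.25 Å by the card's estimate and 2.20 Å in the calculation. As judged by how far its bonds have changed, the saddle point is central.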